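`O=[N+]([O-])c1ccc(C[C:9]#[CH:8])cc1.Cl[B:7](Cl)[Cl:6]>>O=[N+]([O-])c1ccc(C/[C:9](=[CH:8]/[Cl:6])[B:7](Cl)Cl)cc1`

`Fc1c(F)c(F)c(C[C:9]#[CH:8])c(F)c1F.Cl[B:7](Cl)[Cl:6]>>Fc1c(F)c(F)c(C/[C:9](=[CH:8]/[Cl:6])[B:7](Cl)Cl)c(F)c1F`

Taken from left to right as drawn, each of the two reactions is a haloboration of an alkyne, boron and the halogen adding to one side over four centres.

One swap separates the two drawings: the 4-nitrophenyl member carries a 4-nitrophenyl group where the pentafluorophenyl member carries a pentafluorophenyl group. On the left of each reaction stand two molecules. One is a terminal alkyne: C8 holds a hydrogen, C9 is triple-bonded to C8 and holds a methylene carbon, and the aryl ring hangs on that methylene carbon. The other is boron trichloride, with B7 bearing three chlorines, Cl6 among them. On the right of each reaction stands one molecule, an alkene with boron on one of its two carbons and chlorine on the other. The bond changes are the same for both members: C9-B7 forms and C8-Cl6 forms, B7-Cl6 breaks, and C9-C8 drops to a double bond. B7 ends up with two chlorines, and C8 still has its hydrogen. Now for where the changed group sits. On both sides of both reactions, it stands on none of the atoms whose bonds change, and it stands next to none of them either: the methylene carbon lies between the ring and C9, which puts the group further off. In the 4-nitrophenyl member the nitro group is on the ring carbon opposite the methylene-bearing one. In the pentafluorophenyl member a fluorine is on each of the five remaining ring carbons.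

The structures of reactants and products were optimised once, at B3LYP-D3(BJ)/def2-SVP, and both levels use them; a reaction energy is, for both members, the difference between the separate, relaxed molecules of the two sides, left-hand side subtracted from right-hand side; gas phase and electronic energy are common to the four reaction energies; a difference of 1.0 kcal/mol or less is too close to call; above that, the lower reaction energy is the more negative or less positive one.

At B3LYP-D3(BJ)/def2-SVP, -20.7 kcal/mol is computed as the reaction energy of the 4-nitrophenyl member, -21.8 kcal/mol as that of the pentafluorophenyl member; the two differ by 1.1 kcal/mol, with the pentafluorophenyl member the lower.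

For the reaction energy at ωB97M-V/def2-TZVP the calculation returns -16.7 kcal/mol for the 4-nitrophenyl member and -17.5 kcal/mol for the pentafluorophenyl member; with a difference of 0.8 kcal/mol no lower member is named.

Run the pentafluorophenyl member's reaction forwards and the 4-nitrophenyl member's backwards, on paper: the energy of that exchange is the pentafluorophenyl member's reaction energy less the 4-nitrophenyl member's.

From B3LYP-D3(BJ)/def2-SVP to ωB97M-V/def2-TZVP, +4.0 kcal/mol is the shift of the 4-nitrophenyl member's reaction energy and +4.3 kcal/mol that of the pentafluorophenyl member's; the difference reads -1.1 kcal/mol at B3LYP-D3(BJ)/def2-SVP and -0.8 kcal/mol at ωB97M-V/def2-TZVP and so changes by 0.3 kcal/mol.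

The count for this class covers 52 pairs built from 61 reactions: this change of level shifts a reaction energy by 4.0 kcal/mol and the difference within a pair by 0.3 kcal/mol, median sizes; in eight pairs out of ten the difference changes by at most 0.4 kcal/mol; ranking is possible at B3LYP-D3(BJ)/def2-SVP for 28 pairs: at ωB97M-V/def2-TZVP the ranking comes out the same in 25, opposite in none, too close to call in 3; this pair was itself counted for the class.

In the case of one more pair from this class, the difference at B3LYP-D3(BJ)/def2-SVP is kept as the estimate at ωB97M-V/def2-TZVP, with 0.4 kcal/mol either way covering eight cases out of ten; the ranking is kept in 25 of 28 ranked pairs; for a single reaction energy the median shift is 4.0 kcal/mol: at least twice a difference's 0.3 kcal/mol; whether either level is right in itself, these counts do not say.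

For this pair the rule is off by 0.3 kcal/mol, a miss within the 0.4 kcal/mol that covers eight pairs in ten; and a ranking is possible at B3LYP-D3(BJ)/def2-SVP (the pentafluorophenyl member lower) but not at ωB97M-V/def2-TZVP.

How often such an estimate holds was counted on some computed cases of the class; for further cases it may hold less often.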